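`c1cc(-c2cc3c(s2)C2(CCCCC2)CC[C:3]3=[O:4])ccn1.[RuH2:6]<-1<-2(<-[P](CC[NH:1]2CC[P]1(C(C)C)C(C)C)(C(C)C)C(C)C)<-[C-]#[O+]`

The organic partner is a ketone: C3-O4 sits in a six-membered ring fused to a thiophene, C3 is bonded directly to that thiophene, the same six-membered ring carries a spiro cyclohexane, and a pyridyl group hangs off the thiophene. `c1cc(-c2cc3c(s2)C2(CCCCC2)CC[C:3]3=[O:4])ccn1.[RuH2:6]<-1<-2(<-[P](CC[NH:1]2CC[P]1(C(C)C)C(C)C)(C(C)C)C(C)C)<-[C-]#[O+]>>c1cc(-c2cc3c(s2)C2(CCCCC2)CC[C@H:3]3[O-:4])ccn1.[RuH+:6]<-1<-2(<-[NH:1](CC[P]2(C(C)C)C(C)C)CC[P]1(C(C)C)C(C)C)<-[C-]#[O+]`. What happens here is the shift of a hydride from a pincer complex of ruthenium to a carbonyl group, as far as the ion pair. In the starting complex Ru6 carries carbon monoxide and an amine pincer with two diisopropylphosphino arms. Ru6 also holds hydrides, H6 among them, and N1 of the pincer holds H1. The two drawn molecules lie together as a single complex at the start. OrbMol v2 (a neural network potential) produced both geometries and energies. As drawn, C3-H6 forms, and Ru6-H6 breaks.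

The forecaster had the drawing, the kind of step, the method and a note on the starting form, but no number. The forecaster judged that the hydrides opposite each other on the metal pushed hard against one another, leaving H6 weakly held and unusually hydridic, which pointed to a low barrier. It reasoned that N1-H1 could hydrogen-bond to O4 as negative charge built there, stabilising saddle point and product, and that this contact was probably in place from the start. It also reasoned that H1 stayed on N1, making the step pure hydride delivery. It took the ketone for a only mildly electrophilic acceptor, with the electron-rich thiophene donating into the carbonyl, the pyridyl withdrawing little, and the remote isopropyl groups and spiro ring adding little strain. It expected charge separation to cost energy in the gas phase, yet judged that the pair stayed tight, the alkoxide held against the cationic metal fragment by that hydrogen bond and the open site helped by the remaining hydride. From an uphill step it reasoned that the saddle point came somewhat late, with H6 well away from a normal metal-hydride distance and C3-H6 still long.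

OrbMol v2 imitates ωB97M-V/def2-TZVPD; a small network trained at that level on like steps corrected its electronic energies. Energies first, then the geometry. The measure is gas-phase electronic energy, from the first minimum. The reactant form faces a climb of 12.0 kcal/mol to the saddle point. One arrangement and conformer of the partners was followed, and a lower one is not ruled out. For the barrier the guess stood at 10.0 kcal/mol, 2.0 kcal/mol too low. And the overall cost? The step ends 9.5 kcal/mol above its start. The guess for end minus start, 5.0 kcal/mol, ended up 4.5 kcal/mol too low. In one direction, forward or back, the barrier is near the error of the method. Electronic energies hold no zero-point energy, and a hydrogen moves in this step.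

Now the moving hydrogen. At the saddle point C3-H6 reads 1.55 Å. The forecast of 1.57 Å for C3-H6 at the saddle point was 0.02 Å too long. Ru6-H6 is 1.79 Å in the transition state. For Ru6-H6 at the saddle point the forecast came to 1.85 Å, 0.06 Å too long. At the transition state the angle Ru6-H6-C3 comes to 151°. Over on the amine side, O4···H1 is 1.73 Å at the saddle, and N1-H1 is 1.04 Å in the transition state. The angle N1-H1-O4 is 160° in the transition structure. O4-C3 is 1.26 Å at the transition state. Ru6-N1 is 2.17 Å in the transition structure. Then the product form. The step ends at an ion pair, in which O4 is held by H1 on N1. At the end H6 still bridges to Ru6, a contact that is not drawn. No bond lengths are given for the start and the end, as too few were checked. The remaining steps of the cycle were left out.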